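Start with what sits on the reacting atoms in `C=C[N:2]=[N+:1]=[N-:9].C1COC([C:6]#[CH:4])O1>>C=C[n:2]1[n:1][n:9][c:6](C2OCCO2)[cH:4]1`. On the azide, N2 carries the vinyl group, and N9 is the bare terminal nitrogen, joined to N1. On the alkyne, C4 carries a hydrogen, and C6 carries a five-membered ring with two oxygens, attached through the ring carbon between those oxygens. Two bonds form, N2-C4 and N9-C6. The vinyl-bearing nitrogen ends up on the hydrogen-bearing carbon, and the terminal nitrogen ends up on the ring-bearing carbon. The product has a new five-membered ring of three nitrogens and two carbons.

The step drawn here, read from left to right, is a 1,3-dipolar cycloaddition of an azide to an alkyne.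

The saddle point and the minima on both sides come from an optimisation at B3LYP-D3(BJ)/def2-SVP in gas phase, and each other level here is a single point on those structures. For a chemist who takes a barrier from a paper, two questions are open. How high is the climb to this saddle point, and how far does that figure differ from one level to the next?

Unless something else is named, an energy here is an electronic energy at B3LYP-D3(BJ)/def2-SVP in the gas phase and a barrier is counted from the complex of the two partners. For this step the calculation finds a 19.5 kcal/mol barrier above the complex of the two partners, in electronic energy at B3LYP-D3(BJ)/def2-SVP in the gas phase. The path as a whole comes with a reaction energy of -68.2 kcal/mol between the minima at the two ends of the path, in electronic energy at B3LYP-D3(BJ)/def2-SVP in the gas phase.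

First comes B3LYP/def2-SVP, the level with the dispersion term taken off. The step then faces a 19.2 kcal/mol barrier above the complex of the two partners, in electronic energy at B3LYP/def2-SVP//B3LYP-D3(BJ)/def2-SVP in the gas phase. Between its two ends the path shows a reaction energy of -68.5 kcal/mol between the minima at the two ends of the path, in electronic energy at B3LYP/def2-SVP//B3LYP-D3(BJ)/def2-SVP in the gas phase. At B3LYP-D3(BJ)/def2-SVP, in electronic energy, the D3(BJ) dispersion term moves the barrier, counted from the complex of the two partners, by 0.3 kcal/mol: the two values count as about the same.

Next, on the same structures, comes PBE0-D3(BJ)/def2-SVP. Here the step faces an 18.8 kcal/mol barrier above the complex of the two partners, in electronic energy at PBE0-D3(BJ)/def2-SVP//B3LYP-D3(BJ)/def2-SVP in the gas phase. The two ends of the path are now separated by a reaction energy of -77.9 kcal/mol between the minima at the two ends of the path, in electronic energy at PBE0-D3(BJ)/def2-SVP//B3LYP-D3(BJ)/def2-SVP in the gas phase. Set beside the starting level, from B3LYP-D3(BJ)/def2-SVP to PBE0-D3(BJ)/def2-SVP//B3LYP-D3(BJ)/def2-SVP the barrier, counted from the complex of the two partners, moves by 0.7 kcal/mol: the two values count as about the same; both barriers are in electronic energy in the gas phase.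

The remaining name is ωB97X-D/def2-SVP. The step now faces a 23.3 kcal/mol barrier above the complex of the two partners, in electronic energy at ωB97X-D/def2-SVP//B3LYP-D3(BJ)/def2-SVP in the gas phase. For the path as a whole the calculation has a reaction energy of -75.2 kcal/mol between the minima at the two ends of the path, in electronic energy at ωB97X-D/def2-SVP//B3LYP-D3(BJ)/def2-SVP in the gas phase. Set beside the starting level once more, from B3LYP-D3(BJ)/def2-SVP to ωB97X-D/def2-SVP//B3LYP-D3(BJ)/def2-SVP the barrier, counted from the complex of the two partners, rises by 3.8 kcal/mol; both barriers are in electronic energy in the gas phase. Outside that comparison, ωB97M-V/def2-TZVP, which benchmarks usually find more accurate, gives this step a barrier of 24.2 kcal/mol and a reaction energy of -69.8 kcal/mol on the same geometries.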